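Let us begin with what the forecaster could see, and what not. It saw the drawn structures, the list of bonds that change, and the question asked; it saw no number of the calculation. You can read the same things off the reaction yourself: `C[CH:5](C)[CH2:4][CH2:7][OH:9]>>C[C:5](C)=[CH2:4].[O:9]=[CH2:7].[H][H]`. The reactant `C[CH:5](C)[CH2:4][CH2:7][OH:9]` carries two methyl groups and the hydrogen H5 on C5, then the chain runs through C4 and C7 to O9, which bears H9. On the product side you find `[CH2:4]=[C:5](C)C`, `[CH2:7]=[O:9]` and `[H][H]`. Which bonds must change? C5-H5 breaks, C4-C7 breaks and O9-H9 breaks, while H5-H9 forms. C5-C4 rises to a double bond, and C7-O9 rises to a double bond as well. Count the atoms involved: H5, C5, C4, C7, O9 and H9 make a ring of six reacting atoms.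

How did the forecaster get to a barrier from that? The forecaster reasoned that H5 would leave C5 with hydride character and meet the protic H9. It thought that a saturated, closed-shell molecule should give up dihydrogen only at great cost, because an unactivated bond from carbon to hydrogen would be a poor hydride donor. The forecaster argued that the six-membered arrangement should allow a reasonable geometry, and that the two methyl groups on C5 should stabilise positive charge developing there. Both helps were expected to ease the climb only somewhat.

And the geometry? The forecaster expected the contact between H5 and H9 to be close to the length of dihydrogen itself at the transition state. It expected C5-H5 to be strongly stretched there, with the hydride largely handed over. From these two lengths, and from its view that the step should cost energy, the forecaster judged that the transition state would look like the products.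

The data set of Grambow, Pattanaik and Green gives the saddle point and the energies at ωB97X-D3/def2-TZVP: electronic energies in the gas phase, each side as the set optimised it, the molecules of a side together as one complex. Ours, at B3LYP-D3(BJ)/def2-SVP on the set's geometries, are the bond orders (Wiberg, IAO basis), the IAO charges and any energy named at that level. The set checked that the motion of the imaginary mode fits the bonds that change, and it reports no path followed down from the saddle point.

Take the new bond as your opening question. How close are the two hydrogens? The optimised saddle point has an H5-H9 distance of 0.83 Å at the transition state, to be set beside an H5-H9 distance of 0.75 Å in the products' complex. On this length, the blind forecast of 0.95 Å for H5-H9 at the transition state came out 0.12 Å too long, which counts as a hit. Next look at the bond from which H5 departs. The calculation finds a C5-H5 distance of 1.10 Å in the reactant and a C5-H5 distance of 1.63 Å at the transition state. The forecast of 1.55 Å for C5-H5 came out 0.08 Å too short, which counts as a hit.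

What about the other two breaking bonds? For the carbon chain you have a C4-C7 distance of 1.51 Å in the reactant and a C4-C7 distance of 2.11 Å at the transition state. For the hydroxyl group you have an O9-H9 distance of 0.96 Å in the reactant and an O9-H9 distance of 1.42 Å at the transition state. The two bonds that gain double-bond character in the drawing appear as C5-C4 with a bond order of 1.47 and C7-O9 with a bond order of 1.52.

How far has each bond come, in bond order? For the pair at H5: H5-H9 has made 62% of its change in bond order, and C5-H5 has made 73% of its change in bond order. For the remaining pair: C4-C7 has made 58% of its change in bond order, and O9-H9 has made 70% of its change in bond order. C5-H5 and O9-H9 are about equally far along at the transition state. On average the four forming and breaking bonds stand at 66% of their change in bond order at the transition state. As to the look of the saddle point, the blind forecast that the transition state would be late holds: this is a late transition state.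

You may also want the charges on the two hydrogens. H5 carries 0.11 e on H5 in the reactant and -0.05 e on H5 at the transition state. H9 carries 0.34 e on H9 in the reactant and 0.14 e on H9 at the transition state.

Now the energies. Between the two sides the calculation gives a reaction energy that comes to 49.1 kcal/mol. For the way back there is a 40.3 kcal/mol reverse barrier above the products' complex. How high is the forward climb? The computed answer is a barrier of 89.4 kcal/mol above the reactant. Against that figure, the blind forecast of 93.0 kcal/mol for the barrier came out 3.6 kcal/mol too high.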